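I begin with the bonds in `COC(=O)C[C:6]#[N+:4][N-:2]/[C:5](OC)=[N:9]/C>>COC(=O)C[c:6]1[n:9](C)[c:5](OC)[n:2][n:4]1`. C6-N9 has to form, and no bond has to break. N2-C5 rises to a double bond. C5-N9 drops to a single bond. C6-N4 is drawn triple on the left and double on the right. The product is a five-membered ring. As drawn, from left to right, this step is a ring closure of an N-imidoyl nitrile imine to a 4H-1,2,4-triazole. C6 carries the side chain with the ester group. How high is the barrier? Which number do I call the barrier? Does the kind of energy move it? Does the starting point of the count move it?

I fix my convention now: energies are given in electronic energy at ωB97M-V/def2-TZVP//B3LYP-D3(BJ)/def2-SVP in the gas phase and a barrier is counted from the reactant at its lowest located minimum, unless something else is named. On that footing, the calculation gives a 3.3 kcal/mol barrier in electronic energy above the reactant at its lowest located minimum at ωB97M-V/def2-TZVP//B3LYP-D3(BJ)/def2-SVP in the gas phase. I take that as my reference and go through the kinds of energy, one at a time.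

Zero-point energy comes in first. The step then has a 3.0 kcal/mol barrier in electronic energy with zero-point energy above the reactant at its lowest located minimum at ωB97M-V/def2-TZVP//B3LYP-D3(BJ)/def2-SVP in the gas phase. For the same saddle point I now write a 2.4 kcal/mol barrier in enthalpy above the reactant at its lowest located minimum at ωB97M-V/def2-TZVP//B3LYP-D3(BJ)/def2-SVP in the gas phase. Then comes free energy, with every mode harmonic. I get a 4.6 kcal/mol barrier in free energy (harmonic, 1 atm) above the reactant at its lowest located minimum at ωB97M-V/def2-TZVP//B3LYP-D3(BJ)/def2-SVP in the gas phase.

Treating low modes after Grimme means that each vibration's entropy lies between that of a harmonic oscillator and that of a free rotor, the softer the vibration the closer to the rotor, while zero-point energy and enthalpy stay harmonic. With that treatment I note a 3.8 kcal/mol barrier in free energy (low modes after Grimme, 1 atm) above the reactant at its lowest located minimum at ωB97M-V/def2-TZVP//B3LYP-D3(BJ)/def2-SVP in the gas phase.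

The standard state is the last switch, so I change it now. The harmonic treatment has a 4.6 kcal/mol barrier in free energy (harmonic, 1 M) above the reactant at its lowest located minimum at ωB97M-V/def2-TZVP//B3LYP-D3(BJ)/def2-SVP in the gas phase. The Grimme treatment has a 3.8 kcal/mol barrier in free energy (low modes after Grimme, 1 M) above the reactant at its lowest located minimum at ωB97M-V/def2-TZVP//B3LYP-D3(BJ)/def2-SVP in the gas phase.

Now the starting point. This is one molecule with one path. The minimum at the reactant end of that path is a zero of its own. Counted from it, the step has a 3.3 kcal/mol barrier in electronic energy above the minimum at the reactant end of the path at ωB97M-V/def2-TZVP//B3LYP-D3(BJ)/def2-SVP in the gas phase.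

Where does the step lead? The step shows a reaction energy that comes to -63.9 kcal/mol in electronic energy between the minima at the two ends of the path at ωB97M-V/def2-TZVP//B3LYP-D3(BJ)/def2-SVP in the gas phase. I also note a reaction energy that comes to -56.2 kcal/mol in electronic energy between the minima at the two ends of the path at B3LYP-D3(BJ)/def2-SVP in the gas phase.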